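Begin at the reactant end of the path, where no bond has started to change and you have the two structures in front of you. Here is the step as drawn: `CC(=O)/[CH:6]=[N+:7](/C)[O-:4].CNC(=O)[CH:2]=[CH2:3]>>CNC(=O)[C@@H:2]1[O:4][N:7](C)[C@H:6](C(C)=O)[CH2:3]1`. The step drawn here, read from left to right, is a 1,3-dipolar cycloaddition of a nitrone to an alkene.

Take the left-hand molecule. C6 carries one hydrogen and an acetyl group, and it is double-bonded to N7. N7 carries a methyl group and a formal positive charge, and O4 is bonded to N7 with a formal negative charge. Now the other molecule. C2 carries one hydrogen and the methylcarbamoyl group, and C3 is the methylene end of the carbon-carbon double bond.

Read across the arrow and you can name the new connections yourself. C6-C3 forms at one side, and O4-C2 forms at the other. C6-N7 drops to a single bond, and C3-C2 drops to a single bond. In the drawn product, O4, N7, C6, C3 and C2 make up a ring of five atoms. N7 keeps its methyl group, C6 keeps the acetyl group, C2 keeps the methylcarbamoyl group, and the formal charges are gone. The drawing leaves two things open for you: the height of the climb and the place of the transition state.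

Now we walk the path, and you need a word on the numbers: unless something else is named, barriers are counted from the complex of the two partners and given in electronic energy, in the gas phase, at B3LYP-D3(BJ)/def2-SVP. Also, bond orders are Wiberg bond orders in the IAO basis.

How long are C6-C3 and O4-C2 at the opening of the stretch? Once 3% of the stretch of the path in which the bonds change lies behind, the electronic energy at B3LYP-D3(BJ)/def2-SVP in the gas phase has come to 3.2 kcal/mol above the complex of the two partners; C6-C3 measures 2.73 Å (bond order 0.06), O4-C2 measures 2.58 Å (0.05).

How high is the climb? The calculation arrives at a barrier of 12.7 kcal/mol at B3LYP-D3(BJ)/def2-SVP in the gas phase, in electronic energy, above the complex of the two partners. Right beside it stands a barrier of 15.7 kcal/mol at ωB97M-V/def2-TZVP//B3LYP-D3(BJ)/def2-SVP in the gas phase, in electronic energy, above the complex of the two partners.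

Where does the transition state lie? The transition state lies at 50% of the stretch of the path in which the bonds change. The two forming bonds have made 41% of their change in bond order at the transition state, on average: by that measure (under 40% early, over 60% late) it is central; where it lies on the way, in per cent of the stretch, is another measure. The path has a single stage.

And what do you find at C6 and C3, and at O4 and C2, at that point? Once 50% of the stretch of the path in which the bonds change lies behind, the electronic energy at B3LYP-D3(BJ)/def2-SVP in the gas phase has come to 12.7 kcal/mol above the complex of the two partners; C6-C3 measures 2.08 Å (bond order 0.45), O4-C2 measures 2.15 Å (0.33).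

Note that the point at 50% of that stretch is not the path's end: its energy stands 32.1 kcal/mol above the minimum at the product end of the path. The step comes with a -19.4 kcal/mol reaction energy at B3LYP-D3(BJ)/def2-SVP in the gas phase, in electronic energy, between the minima at the two ends of the path.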